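Two bonds have to be made in `COC(=O)[N:7]=[N+:5]=[N-:2].C/[CH:8]=[CH:9]/C1OCCO1>>COC(=O)[N:7]1[N:5]=[N:2][C@H:9](C2OCCO2)[C@H:8]1C`: N7-C8 and N2-C9. C8-C9 drops to a single bond, and N7-N5 drops to a single bond as well. As drawn, from left to right, this step is a 1,3-dipolar cycloaddition of an azide to an alkene. Read from the drawing, the azide chain runs from N7, which carries the methoxycarbonyl group, through N5 to N2. The alkene joins C8, which carries the methyl group, to C9, which carries the ring with two oxygen atoms. N7 ends up bound to C8 and N2 to C9, so the product holds a new ring of five atoms: N7, N5, N2, C9 and C8.

Between the two ends of this step lies a saddle point, and its height can be quoted as several different numbers, all correct. How high does it stand? What becomes of that height as one kind of energy takes the place of another? And from which starting point is it counted?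

Unless something else is named, an energy here is an electronic energy at ωB97M-V/def2-TZVP on geometries from B3LYP-D3(BJ)/def2-SVP in the gas phase and a barrier is counted from the separated molecules. On this convention the saddle point presents a 19.7 kcal/mol barrier at ωB97M-V/def2-TZVP//B3LYP-D3(BJ)/def2-SVP in the gas phase, in electronic energy, above the separated molecules.

The ladder of energies starts from this bare value. Its next rung is a 20.5 kcal/mol barrier at ωB97M-V/def2-TZVP//B3LYP-D3(BJ)/def2-SVP in the gas phase, in electronic energy with zero-point energy, above the separated molecules. Then comes a 20.2 kcal/mol barrier at ωB97M-V/def2-TZVP//B3LYP-D3(BJ)/def2-SVP in the gas phase, in enthalpy, above the separated molecules. The rung after that is a 32.5 kcal/mol barrier at ωB97M-V/def2-TZVP//B3LYP-D3(BJ)/def2-SVP in the gas phase, in free energy (harmonic, 1 atm), above the separated molecules. The barrier, counted from the separated molecules, rises by 12.8 kcal/mol when free energy (harmonic, 1 atm) takes the place of electronic energy at B3LYP-D3(BJ)/def2-SVP in the gas phase. Treating the low modes separately brings a 34.0 kcal/mol barrier at ωB97M-V/def2-TZVP//B3LYP-D3(BJ)/def2-SVP in the gas phase, in free energy (low modes after Grimme, 1 atm), above the separated molecules.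

One choice remains on this ladder. A standard state is the reference at which each species is counted in a free energy: a fixed pressure for a gas, a fixed concentration for dissolved species. The concentration reference brings a 30.6 kcal/mol barrier at ωB97M-V/def2-TZVP//B3LYP-D3(BJ)/def2-SVP in the gas phase, in free energy (harmonic, 1 M), above the separated molecules. With the low modes treated separately, the same reference brings a 32.1 kcal/mol barrier at ωB97M-V/def2-TZVP//B3LYP-D3(BJ)/def2-SVP in the gas phase, in free energy (low modes after Grimme, 1 M), above the separated molecules.

The starting point is open as well. The two molecules can meet in a complex at the reactant end of the path, and this minimum is a zero of its own. Taken as the zero, it leads to a 25.4 kcal/mol barrier at ωB97M-V/def2-TZVP//B3LYP-D3(BJ)/def2-SVP in the gas phase, in electronic energy, above the complex of the two partners. The free-energy counterpart is a 26.2 kcal/mol barrier at ωB97M-V/def2-TZVP//B3LYP-D3(BJ)/def2-SVP in the gas phase, in free energy (low modes after Grimme, 1 M), above the complex of the two partners.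

How far apart do the two zeros lie on the level of the geometries? Counted from the complex of the two partners the barrier in electronic energy at B3LYP-D3(BJ)/def2-SVP in the gas phase is 8.9 kcal/mol higher than counted from the separated molecules. One caution: in a basis of this size each partner borrows the other's basis functions once the two are close, which lowers the complex and the transition state by a few kcal/mol against the separated molecules (basis-set superposition).

What remains is where the step leads. The step carries a -24.5 kcal/mol reaction energy at B3LYP-D3(BJ)/def2-SVP in the gas phase, in electronic energy, between the minima at the two ends of the path. The step has a -29.3 kcal/mol reaction energy at ωB97M-V/def2-TZVP//B3LYP-D3(BJ)/def2-SVP in the gas phase, in electronic energy, between the minima at the two ends of the path.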